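Before trusting any number on a swap like this, I look at what sits where. The diazo compound `C[CH:3]=[N+:7]=[N-:6]` carries a methyl group on C3, and `C=[N+]=[N-]` carries a hydrogen in that position. The alkyne `[CH:9]#[C:8]Cc1ccccc1F` is the same in both reactions: C9 is the terminal carbon with its hydrogen, and C8 bears the ortho-fluorobenzyl group. The methyl reaction as drawn is `C[CH:3]=[N+:7]=[N-:6].Fc1ccccc1C[C:8]#[CH:9]>>C[C@H:3]1[N:7]=[N:6][CH:9]=[C:8]1Cc1ccccc1F`, and the hydrogen reaction is `[CH2:3]=[N+:7]=[N-:6].Fc1ccccc1C[C:8]#[CH:9]>>Fc1ccccc1C[C:8]1=[CH:9][N:6]=[N:7][CH2:3]1`. In each, two bonds form: C3-C8 and N6-C9. C3-N7 drops to a single bond, and C8-C9 drops from a triple to a double bond. The product ring has five atoms, namely C3, N7, N6, C9 and C8. So the change sits right on a carbon that gains a bond. In the methyl product, the methyl group and the fluorobenzyl group end up on neighbouring ring atoms.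

From the structures, one would expect two effects on the barrier. The forecaster reasoned that the methyl group should donate into the dipole and raise its filled frontier orbital. It expected this to help against an ordinary alkyne with no activating group. The forecaster also expected a penalty, since the methyl group would have to approach C8 and its fluorobenzyl group. The forecaster judged that the electronic gain would slightly outweigh that penalty. It expected the two barriers to be about the same, with the methyl member very slightly lower.

Unless the sentence names something else, read every energy as electronic energy at ωB97M-V/def2-TZVP on geometries from B3LYP-D3(BJ)/def2-SVP in the gas phase and every barrier as measured from the complex of the two partners. The blind forecast that the two barriers would come out about the same does not hold: the barrier in electronic energy above the complex of the two partners at ωB97M-V/def2-TZVP//B3LYP-D3(BJ)/def2-SVP in the gas phase for the hydrogen member, 19.8 kcal/mol, is higher than that for the methyl member, 18.7 kcal/mol. On the size of the gap, the blind forecast of 0.6 kcal/mol for the gap between the two barriers in electronic energy above the complex of the two partners at ωB97M-V/def2-TZVP//B3LYP-D3(BJ)/def2-SVP in the gas phase came out 0.5 kcal/mol too small. The barrier in electronic energy above the complex of the two partners at ωB97M-V/def2-TZVP//B3LYP-D3(BJ)/def2-SVP in the gas phase of the methyl member lies 1.1 kcal/mol below that of the hydrogen member.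

Now to the transition state of each member. The bonds to ask about are C3-C8, at the carbon that was changed, then N6-C9, at the other end of the diazo unit. For both bonds, bond orders are Wiberg bond orders in the IAO basis, at B3LYP-D3(BJ)/def2-SVP. The two members are about the same in the C3-C8 distance, the N6-C9 distance, the mean share of their change in bond order that the two forming bonds have made and the synchronicity, all at the transition state. Placed along the path, the transition state is early in both members.

Turning to where the step ends, the reaction energy in electronic energy between the minima at the two ends of the path at ωB97M-V/def2-TZVP//B3LYP-D3(BJ)/def2-SVP in the gas phase for the hydrogen member, -54.2 kcal/mol, and that for the methyl member, -54.6 kcal/mol, are about the same.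

The geometry calculation offers its own pair of barriers to set beside these. The hydrogen member has a barrier of 17.6 kcal/mol in electronic energy above the complex of the two partners at B3LYP-D3(BJ)/def2-SVP in the gas phase for the hydrogen member. The methyl member comes to a barrier of 16.6 kcal/mol in electronic energy above the complex of the two partners at B3LYP-D3(BJ)/def2-SVP in the gas phase for the methyl member.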